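`C[CH:7]=[O:2].C[CH:1]=[N+:8]=[N-:5]`

Before any number is trusted, it is worth asking what the drawing alone can tell. The atoms at which the bonds change make a ring of five: C1, N8 and N5 from the diazo compound `C[CH:1]=[N+:8]=[N-:5]`, C7 and O2 from the aldehyde `C[CH:7]=[O:2]`. In the product `C[CH:7]1[O:2][N:5]=[N:8][CH:1]1C` this ring is closed. C7 is joined to C1 and O2 is joined to N5, so two new bonds are needed: C7-C1 forms and O2-N5 forms. The carbonyl bond C7-O2 drops to a single bond, and C1-N8 drops to a single bond as well. Each carbon of the new ring carries one methyl group and one hydrogen, and neither is touched.

That is all the drawing gives. What stays open can be put as questions. How high is the climb? Where on the path does the top lie? Do the two new bonds close as a pair, or does one of them go through its change while the other waits?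

To answer any of this, a measure of bonding and a convention for the energies have to be fixed. For the bonds, by bond order is meant the Wiberg bond order in the IAO basis. For the energies, barriers are counted from the complex of the two partners; unless something else is named they are given in electronic energy, in the gas phase, at B3LYP-D3(BJ)/def2-SVP.

The sceptic starts at the reactant end and asks where the four atoms of the two new bonds stand there, and what the energy is. The calculation finds that at 3% of the stretch of the path in which the bonds change the electronic energy at B3LYP-D3(BJ)/def2-SVP in the gas phase is 5.6 kcal/mol above the complex of the two partners, with O2-N5 at 2.62 Å (bond order 0.03), C7-C1 at 2.57 Å (0.09).

The next thing to know is the place of the top. According to the calculation, the transition state comes at 47% of the stretch of the path in which the bonds change. What do the two contacts look like around the summit? The point to look at lies a short way beyond it, on the product side; the lengths and bond orders of the carbon-carbon and the oxygen-nitrogen contact are the things to read there, one against the other. The calculation finds that at 51% of the stretch of the path in which the bonds change the electronic energy at B3LYP-D3(BJ)/def2-SVP in the gas phase is 16.8 kcal/mol above the complex of the two partners, with O2-N5 at 2.18 Å (bond order 0.29), C7-C1 at 1.90 Å (0.57).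

Two bond orders at one place on the path are a snapshot. A sequence is a question about the whole path, and it needs its own answer. As the calculation traces it, along the path C7-C1 changes before O2-N5.

There remains the height, the quantity on which everything turns if one asks whether the ring closes at all. For the climb the calculation gives a barrier of 17.1 kcal/mol in electronic energy above the complex of the two partners at B3LYP-D3(BJ)/def2-SVP in the gas phase. A careful reader then asks what a second method makes of the same geometry, and this one gives a barrier of 16.1 kcal/mol in electronic energy above the complex of the two partners at ωB97M-V/def2-TZVP//B3LYP-D3(BJ)/def2-SVP in the gas phase.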